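The groups at the reacting atoms can be read off the drawing: `C[N+:7]([B-:6](F)(F)[CH2:5][C:9](c1ccoc1)=[CH2:1])=[CH2:8]>>C[N:7]([B:6](F)F)[CH2:8][CH2:1][C:9](c1ccoc1)=[CH2:5]`. As drawn, from left to right, this step is a transfer of the allyl group from boron to the imine carbon within the adduct of an allylborane with an imine, over a ring of six, giving an aminoborane. In the adduct on the left, B6 carries two fluorines and the formal negative charge, and it is bonded to N7 and to the methylene carbon C5. N7 carries the formal positive charge and a methyl group, and it is doubly bonded to the methylene end C8. C5 is bonded to C9, which is doubly bonded to the methylene end C1. C9 also bears a furan ring, attached through a ring carbon that has no bond to the ring oxygen. In the step, C1-C8 forms and C5-B6 breaks. N7-C8 drops to a single bond, as does C1-C9, and C9-C5 rises to a double bond. On the right, N7 and B6 carry no formal charge, and B6 has three bonds. C1 is a methylene carbon between C8 and C9, and C5 is the methylene end of the product's double bond. All barriers rest on electronic energies from B3LYP-D3(BJ)/def2-SVP; each barrier stands above the reactant at its lowest located minimum; every structure stays as optimised in the gas phase; a solvent model changes the energy alone. In the gas phase this step's barrier is 3.6 kcal/mol; in a conductor-like polarizable continuum model of acetonitrile it is 5.2 kcal/mol: the change of medium shifts the barrier by +1.6 kcal/mol. With 192 steps of this class counted, this change of medium moves the barrier by +2.0 kcal/mol in the median; +1.1 kcal/mol to +3.1 kcal/mol covers eight of ten steps; this step is one of the counted; it lies within that span. Turning to a further step of this class, add 2.0 kcal/mol to the value in the gas phase, and the result estimates that step's barrier in the conductor-like model of acetonitrile, plus or minus 1.1 kcal/mol, the farthest that the span runs from its median; what the margin covers is the shift's spread among the counted steps, not a model's error; at 1.1 kcal/mol the margin is over half of the median's 2.0 kcal/mol: the rule says which way the barrier shifts rather than how far. On the present step 3.6 kcal/mol plus 2.0 kcal/mol comes out at 5.6 kcal/mol; the barrier computed in the conductor-like model of acetonitrile is 5.2 kcal/mol, so that 0.4 kcal/mol lies between the two, inside the margin; with nothing added the gap would be 1.6 kcal/mol.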